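The reaction as drawn is `C[S@@:8](=[O:9])[C:5]1([CH3:7])CCCCCC1>>C[S:8][OH:9].C1CCC[C:5](=[CH2:7])CC1`. As drawn, from left to right, this step is a sulfoxide syn elimination. The sulfur atom S8 carries a methyl group and the oxygen O9, and it is bonded to C5, a member of a seven-membered carbocycle. C5 also bears the methyl carbon C7, one of whose hydrogens is H7, and its two remaining neighbours are ring methylene groups. S8 is the stereocentre of the reactant, drawn with a defined configuration. H7 passes from C7 to O9: the H7-C7 bond breaks and the H7-O9 bond forms. The C5-S8 bond breaks in the same step, and the reactant separates into two molecules. C7-C5 rises to a double bond in methylenecycloheptane, with C7 as its methylene end. The sulfur-containing product is methanesulfenic acid, with O9 as a hydroxyl oxygen carrying the former H7. The sulfur-oxygen bond, drawn double in the reactant, is drawn single in this product, where sulfur is no stereocentre. Every structure stays as optimised in the gas phase; a solvent model changes the energy alone; barriers are told in electronic energy, at B3LYP-D3(BJ)/def2-SVP; the zero of every barrier is the reactant at its lowest located minimum. The barrier of this step is 22.2 kcal/mol in the gas phase, 23.5 kcal/mol in a conductor-like polarizable continuum model of toluene: the change of medium shifts the barrier by +1.3 kcal/mol. In the class as counted, 127 steps, a median shift of +1.1 kcal/mol is found, and a span of +0.4 kcal/mol to +1.6 kcal/mol for eight of ten; this step is not one of the counted; it lies within that span. When a further step of the class is taken up, the barrier in the conductor-like model of toluene is estimated as the one in the gas phase plus 1.1 kcal/mol; the margin that goes with the estimate is 0.7 kcal/mol, the span's greatest distance from the median; such a margin leaves the continuum model's own error aside; the margin of this class is larger than half of its median shift (0.7 kcal/mol against 1.1 kcal/mol): in eight of ten counted steps the barrier shifts the same way, by +0.4 kcal/mol at one end and +1.6 kcal/mol at the other, so the class gives the direction and not the size. Taking this step as the case, 22.2 kcal/mol plus 1.1 kcal/mol is 23.3 kcal/mol, beside 23.5 kcal/mol computed in the conductor-like model of toluene; the gap, 0.2 kcal/mol, lies inside the margin; without the 1.1 kcal/mol of the rule the gap is 1.3 kcal/mol. B3LYP-D3(BJ)/def2-SVP puts this step's gas-phase barrier too low: on the same geometries ωB97M-V/def2-TZVP gives 35.5 kcal/mol.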